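`C[n:3]1[n:6][c:7](C2CC2)[o:9][c:1]1=O`

Two bonds have to break, C7-O9 and N3-C1, and no bond has to be made between atoms that start apart: `C[n:3]1[n:6][c:7](C2CC2)[o:9][c:1]1=O>>C[N-:3][N+:6]#[C:7]C1CC1.O=[C:1]=[O:9]`. The step drawn here, read from left to right, is a loss of carbon dioxide from a 1,3,4-oxadiazol-2(3H)-one to a nitrile imine.

The starting material is `C[n:3]1[n:6][c:7](C2CC2)[o:9][c:1]1=O`, a five-membered ring. Note to self: read it round in the order N3, N6, C7, O9, C1, then back to N3. N3 carries the methyl group. C7 carries the cyclopropyl group, and none of the bonds of that three-membered ring is on the list of changes. C1 is the carbonyl carbon, and its exocyclic oxygen has no label; that carbon-oxygen bond is also off the list. O9 is the ring oxygen, bonded to C7 and C1. N6 is the one ring nitrogen with no substituent, bonded to N3 and C7 alone. The ring is drawn with no formal charges.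

Cut the ring at the two breaking bonds and there are two fragments, one holding N3, N6 and C7, the other holding C1 and O9. The first is `C[N-:3][N+:6]#[C:7]C1CC1`, an open chain in which N3 and N6 stay bonded to each other. C7-N6 is drawn there as a triple bond, with a formal plus charge on N6 and a formal minus charge on N3, which keeps its methyl group. C7 keeps its cyclopropyl group, now the only ring in either product. The second fragment is `O=[C:1]=[O:9]`: C1-O9 rises to a double bond, and C1 bears two double bonds to oxygen.

Both barriers count from the reactant at its lowest located minimum, at B3LYP-D3(BJ)/def2-SVP in the gas phase, with geometries and harmonic frequencies of that level; in this class one molecule passes through the saddle point. Vibrations keep half a quantum each even at absolute zero: the zero-point energy; its change on the way to the saddle point goes into the barrier. A correction of -3.1 kcal/mol leads from 52.3 kcal/mol in electronic energy to 49.2 kcal/mol with zero-point energy. 83 reactions of the class are counted: their median correction is -3.3 kcal/mol, and four of five run from -3.6 kcal/mol to -3.0 kcal/mol. Among these reactions a correction of -3.3 kcal/mol brought the electronic barrier to the one with zero-point energy, within a margin of 0.3 kcal/mol, in at least four cases in five. Here: 52.3 kcal/mol less 3.3 kcal/mol leaves 49.0 kcal/mol, against 49.2 kcal/mol computed: 0.2 kcal/mol apart, inside the margin.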